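Start with the bonds to make and break in `C[C:3]1=[C:7](C2CCC2)[CH2:9]O[CH2:8]1>>C[c:3]1[c:7](C2CCC2)[cH:9]o[cH:8]1.[H][H]`: H9-H8 has to form, and H9-C9 and C8-H8 have to break. The step drawn here, read from left to right, is a loss of dihydrogen from a five-membered ring (a 1,4-elimination across the ring). The reactant `C[C:3]1=[C:7](C2CCC2)[CH2:9]O[CH2:8]1` is a five-membered ring of four carbons and one oxygen. C9 and C8 are the two ring carbons bonded to that oxygen, and each is a methylene carbon with two hydrogens: H9 is one of the pair on C9, H8 one of the pair on C8. C9 is bonded to C7 and C8 to C3, and the ring's one double bond joins C7 to C3. C3 carries a methyl group and C7 a cyclobutyl group. The two hydrogens that leave stand on different carbons, on either side of the ring oxygen, and they meet as `[H][H]`. The ring product `C[c:3]1[cH:8]o[cH:9][c:7]1C1CCC1` is a furan. In it C9-C7 and C3-C8 each rise to a double bond, C7-C3 drops to a single bond, and C9 and C8 each bear one hydrogen. Electronic energies in the gas phase, barriers from the reactant at its lowest located minimum; both levels on geometries from B3LYP-D3(BJ)/def2-SVP. This step's barrier reads 56.4 kcal/mol at M06-2X/def2-TZVP and 54.7 kcal/mol at ωB97M-V/def2-TZVP, a move by -1.7 kcal/mol. In its class the 266 steps computed alike have a median move of -1.1 kcal/mol; eight of ten moves range from -1.7 kcal/mol to -0.9 kcal/mol: this step lies at the lower edge of that span. On a next step computed alike the M06-2X/def2-TZVP barrier and the class's median together estimate the barrier that ωB97M-V/def2-TZVP would give, allowance 0.6 kcal/mol: eight of ten or more of the counted steps lay inside. Left as they are, this step's two barriers are 1.7 kcal/mol apart; once the median is added the distance is 0.6 kcal/mol (the sum: 55.3 kcal/mol): within the allowance. This step belongs to the 266 steps counted.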